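`C[CH:5]=[N+:3]=[N-:7].CS[C:2]1=[CH:6]C(=O)C=CC1=O`

Five atoms make up the ring in which the bonds change: C5, N3 and N7 from the diazo compound, C6 and C2 from the other partner. That partner is a six-membered ring with two carbonyl groups. Take nothing on trust and begin with the drawing: `C[CH:5]=[N+:3]=[N-:7].CS[C:2]1=[CH:6]C(=O)C=CC1=O>>CS[C@:2]12C(=O)C=CC(=O)[C@H:6]1[N:7]=[N:3][C@@H:5]2C`. As drawn, from left to right, this step is a 1,3-dipolar cycloaddition of a diazo compound to an alkene.

What exactly does the drawing commit to? C5 carries a methyl group and one hydrogen. C2 carries the methylthio group and C6 carries a hydrogen, and a double bond joins the two. Two bonds form, C5-C2 and N7-C6. C2-C6 drops to a single bond. C5-N3 drops to a single bond. N3-N7 is drawn double on both sides, yet in the drawn diazo compound N3 has a formal positive charge and N7 a formal negative one, and in the drawn product both are neutral. There, C2 is bonded to sulfur, C5, C6 and a carbonyl carbon, and C6 to N7, C2, a carbonyl carbon and its hydrogen.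

A drawing has no energies, so the calculation has to speak now. In what follows, energies are given in electronic energy at B3LYP-D3(BJ)/def2-SVP in the gas phase and a barrier is counted from the complex of the two partners, unless something else is named. Likewise, bond orders are Wiberg bond orders in the IAO basis.

How far apart are C5 and C2, and N7 and C6, at the start? In the calculation, 2% into the stretch of the path in which the bonds change, the electronic energy at B3LYP-D3(BJ)/def2-SVP in the gas phase stands at 6.4 kcal/mol above the complex of the two partners; C5-C2 is 2.74 Å long (bond order 0.06), N7-C6 is 2.61 Å long (0.06).

Where, then, is the transition state? The transition state lies at 48% of the stretch of the path in which the bonds change.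

How long are C5-C2 and N7-C6 at that place? 48% into the stretch of the path in which the bonds change, the electronic energy at B3LYP-D3(BJ)/def2-SVP in the gas phase stands at 18.6 kcal/mol above the complex of the two partners; C5-C2 is 2.18 Å long (bond order 0.39), N7-C6 is 2.16 Å long (0.36).

Early or late? Judged by how far the bond changes have come, the transition state is early. The path has a single stage.

And how high is the transition state? The climb comes out as an 18.6 kcal/mol barrier at B3LYP-D3(BJ)/def2-SVP in the gas phase, in electronic energy, above the complex of the two partners. Beside it stands an 18.2 kcal/mol barrier at ωB97M-V/def2-TZVP//B3LYP-D3(BJ)/def2-SVP in the gas phase, in electronic energy, above the complex of the two partners.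

On the other side of the saddle point, how long are C5-C2 and N7-C6? 97% into the stretch of the path in which the bonds change, the electronic energy at B3LYP-D3(BJ)/def2-SVP in the gas phase stands at 4.0 kcal/mol below the complex of the two partners; C5-C2 is 1.61 Å long (bond order 0.89), N7-C6 is 1.64 Å long (0.87).

Careful: at 97% of that stretch the path is not yet at its end: the energy there lies 5.9 kcal/mol above the minimum at the product end of the path. The step as a whole has a -9.9 kcal/mol reaction energy at B3LYP-D3(BJ)/def2-SVP in the gas phase, in electronic energy, between the minima at the two ends of the path. B3LYP-D3(BJ)/def2-SVP puts this step's reaction energy too high: on the same geometries ωB97M-V/def2-TZVP gives -20.7 kcal/mol.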